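`Cl[c:5]1o[cH:7][cH:8][cH:4]1.COC(OC)[CH:1]=[O:6]`

How much does the barrier of this step differ from one level of theory to the next?

Let us begin with the ring of six atoms at the saddle point, the ring in which the bonds change: C5, C4, C8, C7, O6 and C1 of the step `Cl[c:5]1o[cH:7][cH:8][cH:4]1.COC(OC)[CH:1]=[O:6]>>COC(OC)[C@@H:1]1[C@:5]2(Cl)O[C@@H:7]([CH:8]=[CH:4]2)[O:6]1`.

As drawn, from left to right, this step is a hetero-Diels-Alder reaction of a diene with a heterodienophile.

Read the two partners from the drawing. In `Cl[c:5]1[cH:4][cH:8][cH:7]o1` the five-membered ring holds one oxygen, the chlorine stands on C5, and C7 is the other carbon bonded to that oxygen. In `COC([CH:1]=[O:6])OC` C1 carries the dimethoxymethyl group and a double bond to O6. Two bonds form, C5-C1 and C7-O6. C1-O6 drops to a single bond. In the five-membered ring, C5-C4 and C8-C7 each drop to a single bond, and C4-C8 rises to a double bond. The saddle point of this step is exo.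

That saddle point and the minima on both sides were optimised at B3LYP-D3(BJ)/def2-SVP. The other two levels are single points on those geometries. So three questions are open. How high is the barrier at the geometry's own level? What does going to each of the other levels do to it? And where do the two sides of the reaction stand at each level?

Here the level is B3LYP-D3(BJ)/def2-SVP in the gas phase, energies are told in electronic energy and a barrier is measured from the separated molecules, save where something else is named. Take the shifts to begin with, one basis set after another. In electronic energy in the gas phase, the change from B3LYP-D3(BJ)/def2-SVP to ωB97X-D/6-311+G(d,p)//B3LYP-D3(BJ)/def2-SVP raises the barrier, counted from the separated molecules, by 4.2 kcal/mol. With the second single-point level, in electronic energy in the gas phase, the change from B3LYP-D3(BJ)/def2-SVP to ωB97X-D/def2-TZVP//B3LYP-D3(BJ)/def2-SVP raises the barrier, counted from the separated molecules, by 6.4 kcal/mol.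

Now the barriers themselves, in the same order. Level after level on the same structures (the saddle point and the minima on both sides, from B3LYP-D3(BJ)/def2-SVP), the barrier in electronic energy above the separated molecules in the gas phase reads 19.9 kcal/mol at B3LYP-D3(BJ)/def2-SVP, 24.1 kcal/mol at ωB97X-D/6-311+G(d,p) and 26.3 kcal/mol at ωB97X-D/def2-TZVP.

Now the reaction energies, again in that order. For the two sides of this step, the calculation gives a 0.2 kcal/mol reaction energy at B3LYP-D3(BJ)/def2-SVP in the gas phase, in electronic energy, between the separate, relaxed molecules of the two sides. Beside it stands a -0.6 kcal/mol reaction energy at ωB97X-D/6-311+G(d,p)//B3LYP-D3(BJ)/def2-SVP in the gas phase, in electronic energy, between the separate, relaxed molecules of the two sides. The third entry is a 1.5 kcal/mol reaction energy at ωB97X-D/def2-TZVP//B3LYP-D3(BJ)/def2-SVP in the gas phase, in electronic energy, between the separate, relaxed molecules of the two sides. Outside that comparison, ωB97M-V/def2-TZVP, which benchmarks usually find more accurate, gives this step a barrier of 22.1 kcal/mol and a reaction energy of -3.8 kcal/mol on the same geometries. In electronic energy the step is therefore downhill, not uphill.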